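Start with what the forecaster had on the desk: two drawn molecules, the drawn product, the list of bonds that change, and the method that the answer was to refer to. What was missing? Every number. No energy, no length, no bond order had been seen.

Look at the drawings yourself. Partner A is `C[C:5](C)=[N+:8]=[N-:9]`, which bears C5, N8 and N9, and partner B is `C/[CH:1]=[CH:3]/C`, which bears C1 and C3. In partner A, C5 carries two methyl groups and is joined to N8, and N8 is joined to the terminal N9. In partner B, each of the two alkene carbons carries one methyl group and one hydrogen. The product is `C[C@@H:1]1[C@@H:3](C)[N:9]=[N:8][C:5]1(C)C`, a ring of five atoms as drawn. Which bonds must be made? C5-C1 forms and N9-C3 forms, and nothing is cut loose from either molecule.

How did the reasoning go from there? The forecaster reasoned that the two ends of partner A would add across the alkene in a single event. It thought that the two methyl groups on C5 push electron density onto that carbon, so C5 should be the nucleophilic end. The carbon-carbon contact was therefore expected to be the shorter of the two at the saddle point, and the nitrogen-carbon contact was expected to be the longer.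

And the barrier? The forecaster argued that the alkene, with its two alkyl groups, should be electron-rich itself, so the orbital match would be a poor one. It reasoned that the methyl groups around the carbon-carbon contact would add further to the cost. The forecaster judged that the reaction should still be thermally accessible.

Where on the path would the saddle point lie? The forecaster reasoned that two sigma bonds would be bought with two pi bonds and that the charge separation of partner A would be released. The reaction should then give off much energy, so the saddle point was expected to come before the midpoint, and both new bonds were expected to be still stretched there.

Now to the calculation, and the geometry comes before the energy. The reacting atoms form a ring of five atoms at the saddle point. What is the carbon-carbon distance in it? The optimised structure has C5-C1 measuring 2.30 Å at the transition state, against C5-C1 measuring 1.55 Å at the product end of the path. On this distance, the blind forecast of 2.30 Å for C5-C1 at the transition state was exactly right, which counts as a hit.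

Turn to the other contact. Here you find N9-C3 measuring 2.25 Å, and the finished bond is N9-C3 measuring 1.49 Å at the product end of the path. The blind forecast of 2.45 Å for N9-C3 at the transition state was 0.20 Å too long.

How high is the climb? A word on bookkeeping is needed: barriers are counted from the separated molecules; unless something else is named they are given in electronic energy with zero-point energy, in the gas phase, at ωB97M-V/def2-TZVP//B3LYP-D3(BJ)/def2-SVP. The computed result is a 17.0 kcal/mol barrier in electronic energy with zero-point energy above the separated molecules at ωB97M-V/def2-TZVP//B3LYP-D3(BJ)/def2-SVP in the gas phase. For the height of the climb, the blind forecast of 19.0 kcal/mol for the barrier in electronic energy with zero-point energy above the separated molecules at ωB97M-V/def2-TZVP//B3LYP-D3(BJ)/def2-SVP in the gas phase was 2.0 kcal/mol too high, which counts as a hit.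

The ring closure ends at a reaction energy of -37.8 kcal/mol in electronic energy with zero-point energy between the separate, relaxed molecules of the two sides at ωB97M-V/def2-TZVP//B3LYP-D3(BJ)/def2-SVP in the gas phase.

How far have the bonds come when the system stands on the saddle point? Lengths alone do not say it, so you look at bond orders, and you need to know which kind: the charges are IAO charges and the bond orders are of Wiberg's kind, in the IAO basis, at B3LYP-D3(BJ)/def2-SVP. Counted that way, C5-C1 has covered 34% of the way to its product bond order at the transition state, and N9-C3 has covered 31% of the way to its product bond order. Put the two in one figure: on average the two forming bonds stand at 32% of their change in bond order. As to the place of the saddle point on the path, the blind forecast that the transition state would be early holds: the saddle point is early.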